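Trust nothing yet but the drawing: `CO[CH2:5][B:7]1OCCO1.C1CC1[C:8](=[O:9])[OH:6]>>CO[CH3:5].C1CO[B:7]([O:9][C:8](C2CC2)=[O:6])O1`. C5 carries a methoxy group and is bonded to B7, which also carries two ring oxygens. C8 carries a cyclopropyl group, the carbonyl oxygen O9 and the oxygen O6, and H6 sits on O6. Two bonds must form, B7-O9 and C5-H6, and two must break, B7-C5 and H6-O6. As drawn, from left to right, this step is a protonolysis of a carbon-boron bond by a carboxylic acid through a six-membered ring.

What can be argued from these groups while every number stays out of sight? The forecaster reasoned that contact of O9 with B7 would make the boron tetracoordinate. It reasoned that this would weaken B7-C5 and let C5 accept a proton. The forecaster judged that placing a proton on a saturated carbon while breaking a carbon-boron bond would be costly. It thought the oxygen-boron contact should be largely in place ahead of the transition state. Within that transition state, H6 was expected to leave O6 and move to C5 first. B7-C5 should let go only as C5 completed its bond to H6. The path would then run in two stages, boron coordination and proton delivery, then scission of the carbon-boron bond. The transition state would be late.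

Each of those claims needs checking against the atoms, and the yardsticks come first. Unless something else is named, barriers are counted from the complex of the two partners and given in electronic energy, in the gas phase, at B3LYP-D3(BJ)/def2-SVP. Bond orders are Wiberg bond orders in the IAO basis and charges are IAO charges.

Where do B7, O9, C5 and H6 stand on the climb? 25% of the way along the stretch of the path in which the bonds change, the electronic energy at B3LYP-D3(BJ)/def2-SVP in the gas phase lies 13.9 kcal/mol above the complex of the two partners; B7-O9 measures 1.78 Å (bond order 0.45), C5-H6 measures 2.23 Å (0.02), B7-C5 measures 1.62 Å (0.91), H6-O6 measures 0.98 Å (0.80).

Now the saddle point itself: where does it lie? 72% of the stretch of the path in which the bonds change lies before the transition state. The blind forecast that the transition state would be late does not hold: the four forming and breaking bonds have made 52% of their change in bond order at the transition state, on average: by that measure (under 40% early, over 60% late) it is central; where it lies on the way, in per cent of the stretch, is another measure.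

Set B7-O9 and B7-C5 side by side. Do these two bonds change as one, or one after the other? Along the path B7-C5 lags behind B7-O9. In figures, B7-O9 is half changed at 39% of the stretch of the path in which the bonds change, and B7-C5 is half changed at 73% of that stretch. Concerning the pair H6-O6 and B7-C5, the blind forecast that H6-O6 would change before B7-C5 along the path does not hold: along the path H6-O6 and B7-C5 change together. The forecast that the path would run in two stages does not hold: the path runs in one stage.

Where do H6, O6, C5 and B7 stand further on? 75% of the way along the stretch of the path in which the bonds change, the electronic energy at B3LYP-D3(BJ)/def2-SVP in the gas phase lies 32.6 kcal/mol above the complex of the two partners; B7-O9 measures 1.50 Å (bond order 0.78), C5-H6 measures 1.24 Å (0.49), B7-C5 measures 1.91 Å (0.43), H6-O6 measures 1.41 Å (0.25). At 75% of that stretch the path is not yet at its end: the energy there lies 45.2 kcal/mol above the minimum at the product end of the path. The calculation gives a reaction energy of -12.6 kcal/mol in electronic energy between the minima at the two ends of the path at B3LYP-D3(BJ)/def2-SVP in the gas phase.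

How high is the saddle point, and does the figure survive a second look? Recomputed on the same structures, the energy yields a barrier that comes to 33.2 kcal/mol in electronic energy above the complex of the two partners at ωB97M-V/def2-TZVP//B3LYP-D3(BJ)/def2-SVP in the gas phase. The path's own energies yield a barrier that comes to 33.9 kcal/mol in electronic energy above the complex of the two partners at B3LYP-D3(BJ)/def2-SVP in the gas phase. The blind forecast of 28.0 kcal/mol for the barrier in electronic energy above the complex of the two partners at B3LYP-D3(BJ)/def2-SVP in the gas phase was 5.9 kcal/mol too low.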